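Look at the groups on the reacting atoms in `O=[C:4]=[CH:1]Cl.CC(C)(C)C[CH:7]=[O:8]>>CC(C)(C)C[C@H:7]1[C@H:1](Cl)[C:4](=O)[O:8]1`: the ketene carbon C1 bears a chlorine and a hydrogen, and the aldehyde carbon C7 bears a hydrogen and a methylene group joined to a carbon with three methyl groups.

As drawn, from left to right, this step is a [2+2] cycloaddition of a ketene with a carbonyl compound to a beta-lactone.

The left side holds two molecules. In the ketene `O=[C:4]=[CH:1]Cl`, C4 has a double bond to C1 and a double bond to its own oxygen, and it carries nothing else. In the aldehyde `CC(C)(C)C[CH:7]=[O:8]`, C7 has a double bond to O8. The right side holds one molecule, `CC(C)(C)C[C@@H:7]1[O:8][C:4](=O)[C@H:1]1Cl`, whose ring has four atoms: three carbons and one oxygen. C1-C7 forms as a new carbon-carbon bond, and C4-O8 forms as a new carbon-oxygen bond. C1-C4 drops to a single bond, and C7-O8 drops to a single bond. The left side has two flat double-bonded carbons at C1 and C7, and the product is drawn with a set configuration at both of them. O8 is a ring oxygen on the product side, bonded to C7 and C4. C4 is the carbonyl carbon of the ring, with its oxygen outside the ring.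

The energies are electronic, in the gas phase; the geometries come from B3LYP-D3(BJ)/def2-SVP and stay the same at both levels; each reaction energy is taken between the separate, relaxed molecules of the two sides.

From B3LYP/def2-SVP to B3LYP-D3(BJ)/def2-SVP this step's reaction energy goes from -33.4 kcal/mol to -39.2 kcal/mol: the reaction energy shifts by -5.8 kcal/mol.

Within the class, over 383 counted steps, the same change of level shifts the reaction energy by -5.6 kcal/mol in the median, by -7.2 kcal/mol to -4.3 kcal/mol in eight of ten; this step, one of those counted, lies inside that span.

For a further step of this class, the estimate of the reaction energy at B3LYP-D3(BJ)/def2-SVP is the value at B3LYP/def2-SVP less 5.6 kcal/mol, allowing 1.6 kcal/mol, that span's farthest reach from its median; that margin is on the change of level alone.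

For this step the rule yields -33.4 kcal/mol less 5.6 kcal/mol, that is -39.0 kcal/mol; the calculation at B3LYP-D3(BJ)/def2-SVP has -39.2 kcal/mol, 0.2 kcal/mol away, inside the margin.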